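Let us begin with the bonds at stake in `O(c1[c:2]c(ccc1CN1CCCCC1)/C=C/C(=O)c1ccc[nH]1)C[CH:5]=[CH2:7]>>C1CCCN(Cc2c3[c:2](c(/C=C/C(c4[nH]ccc4)=O)cc2)[C@@H:5](CO3)[CH2:7])C1`: C5-C2 forms, and C7-C5 becomes single. This is a five-membered ring closure by an aryl radical onto an allyl group.

Now we read the neighbours of the reacting atoms. C2 is the ring carbon drawn with the open valence. On one side of it stands the ring carbon that carries the allyl oxygen, and on the other the ring carbon that carries the unsaturated ketone chain with its pyrrole. The oxygen bears a methylene, and that methylene carries C5, the inner alkene carbon. C7 is the terminal alkene carbon. The piperidine ring, joined through a methylene of its own, hangs on the ring carbon next to the one with the oxygen. In the product, C5 is bonded to C2, and the unpaired electron is drawn on C7.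

How far apart are C5 and C2 in the transition state, and how long is C7-C5 there? We read C5-C2 measuring 2.33 Å in the transition state, alongside C7-C5 measuring 1.34 Å in the transition state. Beside these we set C7-C5 measuring 1.32 Å at the path's start. The new ring bond appears as C5-C2 measuring 1.52 Å at the path's end, next to C7-C5 measuring 1.49 Å at the end of the path.

Now the energies. A neural network potential named OrbMol v2 yielded both energies and geometries. For these, the scale is gas-phase free energy (1 atm, 298 K, low modes treated after Grimme), from the starting minimum. How high is the climb? For this ring closure the computation shows a 4.0 kcal/mol barrier. And where does the step finish, with the unpaired electron on C7? The ring closure comes with a -33.5 kcal/mol reaction energy, between the path's two minima. The barrier comes from a single starting conformer. The potential mimics ωB97M-V/def2-TZVPD.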